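Begin with the ring of five reacting atoms at the saddle point of this step: `[CH:2]#[N+:3][O-:4].CCC[C:9]#[N:6]>>CCC[c:9]1[o:4][n:3][cH:2][n:6]1`. Which atoms make up that ring? C2, N3 and O4 come from `[CH:2]#[N+:3][O-:4]`, and C9 and N6 come from `CCC[C:9]#[N:6]`. In the first molecule C2 carries the hydrogen, N3 the positive formal charge and O4 the negative one. In the second, C9 carries the propyl chain and is triply bonded to N6. What has to happen? C2-N6 forms and O4-C9 forms, and these are the two new bonds of the ring. The other three bonds of the ring, C2-N3, N3-O4 and N6-C9, are already there in the reactants. As drawn, from left to right, this step is a 1,3-dipolar cycloaddition of a nitrile oxide to a cyano group.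

You should know how the numbers were obtained. The saddle point and the minima on both sides were optimised at B3LYP-D3(BJ)/def2-SVP, and each of the five other levels is a single point on those geometries. How high is the barrier at the level of the optimisation? What do the other levels give for this saddle point? And how far does each stand from the first number?

We need one convention now: unless something else is named, barriers are counted from the separated molecules and given in electronic energy, in the gas phase, at B3LYP-D3(BJ)/def2-SVP. For the optimised saddle point the calculation gives a 13.0 kcal/mol barrier at B3LYP-D3(BJ)/def2-SVP in the gas phase, in electronic energy, above the separated molecules. We go through the other levels by name. The first single point returns a 14.6 kcal/mol barrier at B3LYP/6-31G(d)//B3LYP-D3(BJ)/def2-SVP in the gas phase, in electronic energy, above the separated molecules. What comes with the second basis set? You get a 16.3 kcal/mol barrier at B3LYP/def2-SVP//B3LYP-D3(BJ)/def2-SVP in the gas phase, in electronic energy, above the separated molecules. The third single point comes to a 13.0 kcal/mol barrier at PBE0-D3(BJ)/def2-SVP//B3LYP-D3(BJ)/def2-SVP in the gas phase, in electronic energy, above the separated molecules. Next stands a 17.4 kcal/mol barrier at M06-2X/6-311+G(d,p)//B3LYP-D3(BJ)/def2-SVP in the gas phase, in electronic energy, above the separated molecules. The last of the five brings an 18.3 kcal/mol barrier at ωB97X-D/def2-TZVP//B3LYP-D3(BJ)/def2-SVP in the gas phase, in electronic energy, above the separated molecules.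

What about the two ends of the step? Here the list opens with a -54.6 kcal/mol reaction energy at B3LYP-D3(BJ)/def2-SVP in the gas phase, in electronic energy, between the separate, relaxed molecules of the two sides. Then come a -54.3 kcal/mol reaction energy at B3LYP/6-31G(d)//B3LYP-D3(BJ)/def2-SVP in the gas phase, in electronic energy, between the separate, relaxed molecules of the two sides and a -51.0 kcal/mol reaction energy at B3LYP/def2-SVP//B3LYP-D3(BJ)/def2-SVP in the gas phase, in electronic energy, between the separate, relaxed molecules of the two sides. The next two entries are a -62.6 kcal/mol reaction energy at PBE0-D3(BJ)/def2-SVP//B3LYP-D3(BJ)/def2-SVP in the gas phase, in electronic energy, between the separate, relaxed molecules of the two sides and a -55.9 kcal/mol reaction energy at M06-2X/6-311+G(d,p)//B3LYP-D3(BJ)/def2-SVP in the gas phase, in electronic energy, between the separate, relaxed molecules of the two sides. Closing the series, you have a -55.8 kcal/mol reaction energy at ωB97X-D/def2-TZVP//B3LYP-D3(BJ)/def2-SVP in the gas phase, in electronic energy, between the separate, relaxed molecules of the two sides.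

Now return to the barriers and set each level against the level of the optimisation, in the same order. With B3LYP-D3(BJ)/def2-SVP as the reference, B3LYP/6-31G(d)//B3LYP-D3(BJ)/def2-SVP gives a barrier, counted from the separated molecules, that is 1.6 kcal/mol higher, in electronic energy in the gas phase. And the dispersion term? At B3LYP-D3(BJ)/def2-SVP, in electronic energy, the D3(BJ) dispersion term lowers the barrier, counted from the separated molecules, by 3.3 kcal/mol. Then take the third single point: from B3LYP-D3(BJ)/def2-SVP to PBE0-D3(BJ)/def2-SVP//B3LYP-D3(BJ)/def2-SVP the barrier, counted from the separated molecules, moves by 0.0 kcal/mol: the two values count as about the same; both barriers are in electronic energy in the gas phase. Two levels remain. With B3LYP-D3(BJ)/def2-SVP as the reference, M06-2X/6-311+G(d,p)//B3LYP-D3(BJ)/def2-SVP gives a barrier, counted from the separated molecules, that is 4.4 kcal/mol higher, in electronic energy in the gas phase. With B3LYP-D3(BJ)/def2-SVP as the reference, ωB97X-D/def2-TZVP//B3LYP-D3(BJ)/def2-SVP gives a barrier, counted from the separated molecules, that is 5.3 kcal/mol higher, in electronic energy in the gas phase.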